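`C1C[N+:3]([O-:1])=[CH:8]C1.CCC[C:2]#[C:6]C`

Reading this as a synthetic chemist, I begin with what sits on the reacting atoms. The ring `[O-:1][N+:3]1=[CH:8]CCC1` has five members, with oxygen O1 on nitrogen N3, and N3 is double-bonded to C8, which carries one hydrogen. Its partner is an alkyne with a methyl group on C6 and the varied group on C2: `CC#CCCC` in the propyl member and `CC#CC(C)C` in the isopropyl member. Drawn in full, the propyl reaction is `C1C[N+:3]([O-:1])=[CH:8]C1.CCC[C:2]#[C:6]C>>CCC[C:2]1=[C:6](C)[C@H:8]2CCC[N:3]2[O:1]1` and the isopropyl reaction is `C1C[N+:3]([O-:1])=[CH:8]C1.CC(C)[C:2]#[C:6]C>>CC(C)[C:2]1=[C:6](C)[C@H:8]2CCC[N:3]2[O:1]1`. C8-C6 forms and O1-C2 forms in the same step, while C8-N3 drops to a single bond and C2-C6 drops from a triple to a double bond. The one change therefore sits directly on C2, an atom that gains a bond. Propyl is a straight chain there, and isopropyl branches at the very carbon joined to C2.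

From these structures alone the forecaster reasoned that the two groups were close to interchangeable in electronic terms. It expected the alkyne to bend at the transition state and to push the group on C2 back toward the nitrone oxygen and the ring methylene groups. A branched group on C2 would put a methine hydrogen and two methyl groups in that region, while a propyl chain could rotate away from the nitrone. The forecaster concluded that the propyl member would have the lower barrier, and it guessed how wide the gap would be.

Unless something else is named, an energy here is an electronic energy at ωB97M-V/def2-TZVP on geometries from B3LYP-D3(BJ)/def2-SVP in the gas phase and a barrier is counted from the separated molecules. On the order of the two members, the blind forecast that the propyl member would have the lower barrier does not hold: the barrier in electronic energy above the separated molecules at ωB97M-V/def2-TZVP//B3LYP-D3(BJ)/def2-SVP in the gas phase for the propyl member, 15.3 kcal/mol, is higher than that for the isopropyl member, 13.8 kcal/mol. The blind forecast of 1.2 kcal/mol for the gap by which the propyl member would lie below the other, both barriers taken in electronic energy above the separated molecules at ωB97M-V/def2-TZVP//B3LYP-D3(BJ)/def2-SVP in the gas phase, came out 2.7 kcal/mol too large. Going from isopropyl on C2 to propyl on C2, the barrier in electronic energy above the separated molecules at ωB97M-V/def2-TZVP//B3LYP-D3(BJ)/def2-SVP in the gas phase of the propyl member lies 1.5 kcal/mol above that of the isopropyl member.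

Now the transition states themselves. In each member the reacting atoms O1, N3, C8, C6 and C2 form a ring of five atoms. Bond orders are Wiberg bond orders in the IAO basis, at B3LYP-D3(BJ)/def2-SVP. The bond to look at is O1-C2, which closes on the carbon carrying the changed group, and then C8-C6, which closes on the carbon carrying the methyl group. How far has each come? The two members are about the same in the mean share of their change in bond order that the two forming bonds have made, the share of its change in bond order that C8-C6 has made, the share of its change in bond order that O1-C2 has made and the synchronicity, all at the transition state. At the transition state of the isopropyl member, C8-C6 and O1-C2 are about equally far along. Along the path as a whole, the transition state is early in both members.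

And where does the step end? Each member arrives at a bicyclic product, `CCCC1=C(C)[C@H]2CCCN2O1` for propyl and `CC1=C(C(C)C)ON2CCC[C@H]12` for isopropyl, with a new five-membered ring fused to the old one. The reaction energy in electronic energy between the separate, relaxed molecules of the two sides at ωB97M-V/def2-TZVP//B3LYP-D3(BJ)/def2-SVP in the gas phase for the isopropyl member, -49.3 kcal/mol, and that for the propyl member, -48.8 kcal/mol, are about the same.

One further reading remains for the barriers, taken on the geometry method alone: the barrier in electronic energy above the separated molecules at B3LYP-D3(BJ)/def2-SVP in the gas phase for the isopropyl member, 8.9 kcal/mol, is lower than that for the propyl member, 10.5 kcal/mol.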